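`N[c:5]1[n:2][cH:4][nH:3][cH:6]1`

Two bonds carry this step: C5-H6 forms and C6-H6 breaks. H6 leaves ring carbon C6 and arrives on the neighbouring ring carbon C5, the atom that bears the amino group. The starting material `N[c:5]1[cH:6][nH:3][cH:4][n:2]1` is a five-membered ring in which C5 is bonded to N2 and C6, C6 to N3, and C4 lies between the two nitrogen atoms; with labels it reads `N[c:5]1[n:2][cH:4][nH:3][cH:6]1`. The product `N[C@H:5]1[N:2]=[CH:4][NH+:3]=[C-:6]1` is drawn with a negative formal charge on C6, now without its hydrogen, and a positive formal charge on N3, which keeps its own hydrogen. C5 becomes a stereocentre with four substituents. At the saddle point C5, C6 and H6 make up a three-membered ring of reacting atoms, and the changes at the two nitrogen atoms and at C4 lie outside that ring.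

The saddle point and the minima on either side of it were optimised at B3LYP-D3(BJ)/def2-SVP in the gas phase, and each of the remaining levels enters as a single point on those structures. What the case can show is thereby limited to one question with several parts. How high is the barrier at the level of the optimisation? What does the same climb amount to with the dispersion term left out, and what with each of the two levels that use the triple-zeta basis set? How does the energy of the charge-separated product read at these levels?

A convention comes before any energy: unless something else is named, an energy here is an electronic energy at B3LYP-D3(BJ)/def2-SVP in the gas phase, and a barrier is counted from the minimum at the reactant end of the path. For the migration of H6, the barrier in electronic energy above the minimum at the reactant end of the path in the gas phase, always with the saddle point and the minima on both sides as optimised at B3LYP-D3(BJ)/def2-SVP, comes to 66.8 kcal/mol at B3LYP-D3(BJ)/def2-SVP, 67.0 kcal/mol at B3LYP/def2-SVP, 64.6 kcal/mol at M06-2X/def2-TZVP and 62.1 kcal/mol at ωB97M-V/def2-TZVP.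

The reaction energies are a separate matter. At the level of the optimisation the two ends of the path are separated by a reaction energy in electronic energy between the minima at the two ends of the path at B3LYP-D3(BJ)/def2-SVP in the gas phase that comes to 59.2 kcal/mol. The dispersion-free single points yield a reaction energy in electronic energy between the minima at the two ends of the path at B3LYP/def2-SVP//B3LYP-D3(BJ)/def2-SVP in the gas phase that comes to 59.6 kcal/mol. Next stands a reaction energy in electronic energy between the minima at the two ends of the path at M06-2X/def2-TZVP//B3LYP-D3(BJ)/def2-SVP in the gas phase that comes to 57.2 kcal/mol. The remaining level returns a reaction energy in electronic energy between the minima at the two ends of the path at ωB97M-V/def2-TZVP//B3LYP-D3(BJ)/def2-SVP in the gas phase that comes to 54.2 kcal/mol.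

The shifts of the barrier against the level of the optimisation are taken in the same sequence of levels. As to the dispersion term, at B3LYP-D3(BJ)/def2-SVP, in electronic energy, the D3(BJ) dispersion term moves the barrier, counted from the minimum at the reactant end of the path, by 0.2 kcal/mol, which counts as about the same. For the next level in the sequence, going from B3LYP-D3(BJ)/def2-SVP to M06-2X/def2-TZVP//B3LYP-D3(BJ)/def2-SVP, in electronic energy in the gas phase, lowers the barrier, counted from the minimum at the reactant end of the path, by 2.3 kcal/mol. Finally, going from B3LYP-D3(BJ)/def2-SVP to ωB97M-V/def2-TZVP//B3LYP-D3(BJ)/def2-SVP, in electronic energy in the gas phase, lowers the barrier, counted from the minimum at the reactant end of the path, by 4.8 kcal/mol.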